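In `Br/[CH:4]=[CH:3]/[CH:5]=[CH2:6].c1cc(C[CH:2]=[O:8])co1>>Br[C@H:4]1[CH:3]=[CH:5][CH2:6][O:8][C@@H:2]1Cc1ccoc1` the bromine sits on C4, a terminal carbon of the diene, while C6 at the other terminus carries only hydrogens. In the aldehyde, C2 bears one hydrogen and a methylene group that links it to a furan ring, and O8 is the carbonyl oxygen. Two bonds form, C4-C2 and C6-O8, and a ring of six atoms closes, with the bromine and the furan-bearing methylene group on neighbouring ring atoms. C4-C3, C5-C6 and C2-O8 each drop to a single bond, and C3-C5 rises to a double bond.

The step drawn here, read from left to right, is a hetero-Diels-Alder reaction of a diene with a heterodienophile.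

How high is the barrier of this step? Which kind of energy does a given height belong to, and from which starting point is it counted?

Energies are given in electronic energy at ωB97M-V/def2-TZVP//B3LYP-D3(BJ)/def2-SVP in the gas phase and a barrier is counted from the separated molecules, unless something else is named. The calculation gives a barrier of 23.3 kcal/mol at ωB97M-V/def2-TZVP//B3LYP-D3(BJ)/def2-SVP in the gas phase, in electronic energy, above the separated molecules.

Zero-point energy is the vibrational energy that a molecule retains even in its lowest vibrational state. With that term included, the step has a barrier of 25.7 kcal/mol at ωB97M-V/def2-TZVP//B3LYP-D3(BJ)/def2-SVP in the gas phase, in electronic energy with zero-point energy, above the separated molecules. Enthalpy comes next, with a barrier of 24.6 kcal/mol at ωB97M-V/def2-TZVP//B3LYP-D3(BJ)/def2-SVP in the gas phase, in enthalpy, above the separated molecules. The move to free energy brings a barrier of 39.7 kcal/mol at ωB97M-V/def2-TZVP//B3LYP-D3(BJ)/def2-SVP in the gas phase, in free energy (harmonic, 1 atm), above the separated molecules. Treating the low modes after Grimme yields a barrier of 40.4 kcal/mol at ωB97M-V/def2-TZVP//B3LYP-D3(BJ)/def2-SVP in the gas phase, in free energy (low modes after Grimme, 1 atm), above the separated molecules. A change of standard state then gives a barrier of 38.5 kcal/mol at ωB97M-V/def2-TZVP//B3LYP-D3(BJ)/def2-SVP in the gas phase, in free energy (low modes after Grimme, 1 M), above the separated molecules. The same change in the harmonic treatment gives a barrier of 37.9 kcal/mol at ωB97M-V/def2-TZVP//B3LYP-D3(BJ)/def2-SVP in the gas phase, in free energy (harmonic, 1 M), above the separated molecules.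

So far every number has stood on the separated molecules. Yet the two partners can also meet in a complex at the reactant end of the path, and that minimum is a starting point of its own. What does the climb look like from there? From the complex, the step has a barrier of 27.3 kcal/mol at ωB97M-V/def2-TZVP//B3LYP-D3(BJ)/def2-SVP in the gas phase, in electronic energy, above the complex of the two partners. The same starting point, with the low modes after Grimme, yields a barrier of 31.8 kcal/mol at ωB97M-V/def2-TZVP//B3LYP-D3(BJ)/def2-SVP in the gas phase, in free energy (low modes after Grimme, 1 atm), above the complex of the two partners.

How far apart do the two starting points lie? Counted from the complex of the two partners the barrier in electronic energy at B3LYP-D3(BJ)/def2-SVP in the gas phase is 5.6 kcal/mol higher than counted from the separated molecules. The depth of the complex is no sharp number here: in a double-zeta basis close partners borrow each other's basis functions, and that lowers both the complex and the transition state by a few kcal/mol against the separated molecules.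

Where does the step lead once the ring has closed? The path ends with a -25.1 kcal/mol reaction energy at B3LYP-D3(BJ)/def2-SVP in the gas phase, in electronic energy, between the minima at the two ends of the path. The step shows a -27.5 kcal/mol reaction energy at ωB97M-V/def2-TZVP//B3LYP-D3(BJ)/def2-SVP in the gas phase, in electronic energy, between the minima at the two ends of the path.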